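In `C[CH2:9][CH:6](C)[NH:8][N:3]=O` the carbon C6 carries four different partners: a methyl group, a hydrogen, the methylene carbon C9 of an ethyl group, and the nitrogen N8. N8 bears one hydrogen and is bonded to N3, the nitrogen of the nitroso group, which ends in a doubly bonded oxygen. C9 and N3 are thus both one atom away from the C6-N8 bond, one on each side of it.

What has to happen to reach `[H]/[N:8]=[CH:6]/C` and `C[CH2:9][N:3]=O`? The ethyl group leaves C6 and ends up on the nitroso nitrogen. C6-C9 breaks, N8-N3 breaks, and C9-N3 forms. C6-N8 rises to a double bond, so that C6 keeps its methyl group and its hydrogen while N8 keeps its hydrogen. One molecule becomes two.

Which atoms take part at the saddle point? They are C9, C6, N8 and N3, and at the transition state the reacting atoms form a ring of four atoms.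

Where do the geometries come from, and how are the energies counted? For all that follows, the level is B3LYP-D3(BJ)/def2-SVP in the gas phase and the energies are given in electronic energy, unless something else is named; a barrier is counted from the minimum at the reactant end of the path. Every other level named below is a single point on the structures optimised there.

How high is the barrier at each of the levels? In the calculation, with the saddle point and the minima on both sides kept as optimised at B3LYP-D3(BJ)/def2-SVP, the barrier in electronic energy above the minimum at the reactant end of the path in the gas phase comes to 72.7 kcal/mol at B3LYP-D3(BJ)/def2-SVP, 73.5 kcal/mol at B3LYP/def2-SVP, 78.0 kcal/mol at M06-2X/def2-TZVP and 77.6 kcal/mol at ωB97M-V/def2-TZVP.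

How do the two ends of the path lie relative to each other? The level of the geometries gives a reaction energy of 23.6 kcal/mol in electronic energy between the minima at the two ends of the path at B3LYP-D3(BJ)/def2-SVP in the gas phase. Leaving out the dispersion term yields a reaction energy of 20.2 kcal/mol in electronic energy between the minima at the two ends of the path at B3LYP/def2-SVP//B3LYP-D3(BJ)/def2-SVP in the gas phase. The next single point brings a reaction energy of 20.8 kcal/mol in electronic energy between the minima at the two ends of the path at M06-2X/def2-TZVP//B3LYP-D3(BJ)/def2-SVP in the gas phase. The remaining one has a reaction energy of 19.9 kcal/mol in electronic energy between the minima at the two ends of the path at ωB97M-V/def2-TZVP//B3LYP-D3(BJ)/def2-SVP in the gas phase.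

What does the dispersion term do to the barrier of this step? Here, at B3LYP-D3(BJ)/def2-SVP, in electronic energy, the D3(BJ) dispersion term moves the barrier, counted from the minimum at the reactant end of the path, by 0.8 kcal/mol, which counts as about the same.

By how much does each of the two other levels differ from the level of the geometries? For one of them, in electronic energy in the gas phase, the change from B3LYP-D3(BJ)/def2-SVP to M06-2X/def2-TZVP//B3LYP-D3(BJ)/def2-SVP raises the barrier, counted from the minimum at the reactant end of the path, by 5.3 kcal/mol. For the other, in electronic energy in the gas phase, the change from B3LYP-D3(BJ)/def2-SVP to ωB97M-V/def2-TZVP//B3LYP-D3(BJ)/def2-SVP raises the barrier, counted from the minimum at the reactant end of the path, by 4.9 kcal/mol.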